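`C=C[N:6]=[N+:5]=[N-:9].CCOC[C:1]#[CH:2]>>C=C[n:6]1[n:5][n:9][cH:2][c:1]1COCC`

`C=CC[N:6]=[N+:5]=[N-:9].CCOC[C:1]#[CH:2]>>C=CC[n:6]1[n:5][n:9][cH:2][c:1]1COCC`

The two reactions drawn here belong to one class: read from left to right, each is a 1,3-dipolar cycloaddition of an azide to an alkyne.

The single change between the two structures lies on N6: the vinyl member carries a vinyl group there, the allyl member an allyl group. N6 gains a bond in both reactions, and the group stands directly on it. In the vinyl member, the carbon-carbon double bond of the group is attached to N6 itself; in the allyl member, a methylene carbon lies between N6 and that double bond. Each azide is a chain of three nitrogens, N6, N5 and N9, with a formal positive charge on N5 and a formal negative charge on N9. The partner is the same in both members: ethyl propargyl ether, with a triple bond C1-C2, a hydrogen on C2 and an ethoxymethyl group on C1. Two bonds form, N6-C1 and N9-C2, and no bond breaks as drawn. Each product is a triazole, a five-membered ring of three nitrogen and two carbon atoms. The ring runs N6, N5, N9, C2, C1, and N5-N9 and C1-C2 stand in it. The vinyl or allyl group remains on N6, the ethoxymethyl group on the neighbouring C1, and a hydrogen on C2.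

Every barrier below is an electronic energy in the gas phase; both levels are asked on one set of geometries, optimised at B3LYP-D3(BJ)/def2-SVP; a barrier means, for both members, the height above the separated molecules; two barriers that lie 1.0 kcal/mol or less apart count as too close to call. At B3LYP/def2-SVP the barrier is 16.7 kcal/mol for the vinyl member and 19.0 kcal/mol for the allyl member: the vinyl member has the lower one, by 2.3 kcal/mol. At B3LYP-D3(BJ)/def2-SVP one finds a barrier of 10.0 kcal/mol for the vinyl member and of 10.1 kcal/mol for the allyl member; at 0.1 kcal/mol apart the two are too close to call. With the change of level the vinyl member's barrier moves by -6.7 kcal/mol and the allyl member's by -8.9 kcal/mol; with its sign, as the allyl member's barrier less the vinyl member's, the gap reads +2.3 kcal/mol and then +0.1 kcal/mol: a move of 2.2 kcal/mol. For the 420 pairs counted in this class, which 327 reactions make up, the median size of a barrier's move is 6.4 kcal/mol, that of a gap's move 0.6 kcal/mol; 1.4 kcal/mol or less holds for eight of ten gaps; where the gap is called at B3LYP/def2-SVP, in 213 pairs, the order holds at B3LYP-D3(BJ)/def2-SVP in 163, turns in 7 and is too close to call in 43; the count holds this pair too. Should a further pair of this class come up, the gap at B3LYP-D3(BJ)/def2-SVP is estimated as the gap at B3LYP/def2-SVP, plus or minus 1.4 kcal/mol in eight cases of ten; a single barrier is another matter: its median move, 6.4 kcal/mol, is at least twice the gap's, 0.6 kcal/mol; the 1.4 kcal/mol comes from the spread of the gaps' moves and holds nothing of the error of either level. This pair's gap moves by 2.2 kcal/mol, beyond the 1.4 kcal/mol that eight of ten keep; and the order that is called at B3LYP/def2-SVP cannot be called at B3LYP-D3(BJ)/def2-SVP.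

How often such an estimate holds was counted on some computed cases of the class; for further cases it may hold less often.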